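`C=C/[CH:9]=[N+:7](/C)[CH2-:8].NC(=O)[CH:5]=[CH2:2]>>C=C[C@H:9]1[N:7](C)[CH2:8][CH2:2][C@@H:5]1C(N)=O`

`C=C/[CH:9]=[N+:7](/C)[CH2-:8].FC(F)(F)[CH:5]=[CH2:2]>>C=C[C@@H:9]1[N:7](C)[CH2:8][CH2:2][C@H:5]1C(F)(F)F`

The pair shown is made of two reactions of a single class: each time, from left to right as drawn, a 1,3-dipolar cycloaddition of an azomethine ylide to an alkene.

Same in both reactions: the azomethine ylide on the left-hand side. Its C9 carries a vinyl group and is double-bonded to N7; N7 has a methyl group and the formal positive charge, and is singly bonded to C8, a methylene end with the formal negative charge. Beside it stands an alkene, its double bond running from C5 to the methylene end C2. In the carbamoyl member C5 bears the carbamoyl group, in the trifluoromethyl member the trifluoromethyl group: that's the one group changed. The right-hand side of each reaction is a single neutral molecule with a five-membered ring of C9, N7, C8, C2 and C5. Two bonds are new there: C9-C5 forms and C8-C2 forms. The two double bonds are gone: C9-N7 drops to a single bond, and C5-C2 drops to a single bond. The formal charges on N7 and C8 are gone too. Position of the changed group: on the left, directly on C5, an alkene carbon; on the right, directly on C5 again, now a ring carbon bonded to C9 and C2.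

Lower means more negative or less positive, and a lower member is named only where the two differ by more than 1.0 kcal/mol; neither kind of energy has structures of its own: structures and harmonic frequencies are those of B3LYP-D3(BJ)/def2-SVP; only the kind of energy changes; level and medium stay B3LYP-D3(BJ)/def2-SVP and the gas phase; both reaction energies are defined alike: the difference between the separate, relaxed molecules of the two sides, with the left-hand side subtracted; the zero-point-corrected energy of a molecule is its electronic energy together with what its harmonic vibrations hold at absolute zero.

In electronic energy, -62.7 kcal/mol is computed as the reaction energy of the carbamoyl member, -65.5 kcal/mol as that of the trifluoromethyl member; the difference comes to 2.8 kcal/mol, and the lower value belongs to the trifluoromethyl member.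

The carbamoyl member's reaction energy in the zero-point-corrected energy amounts to -57.0 kcal/mol, the trifluoromethyl member's to -59.8 kcal/mol: the trifluoromethyl member is lower in reaction energy by 2.8 kcal/mol.

Subtracting the carbamoyl member's reaction energy from the trifluoromethyl member's gives the energy of a formal exchange: the trifluoromethyl member's reaction forwards, the carbamoyl member's backwards.

Between electronic energy and the zero-point-corrected energy the shifts in reaction energy are +5.7 kcal/mol for the carbamoyl member, +5.7 kcal/mol for the trifluoromethyl member; the difference is -2.8 kcal/mol both times: unchanged to the tenth.

For this class the count runs over 603 pairs, which draw on 487 reactions: by size, reaction energies shift by 5.3 kcal/mol in the median and differences change by 0.3 kcal/mol; eight in ten differences change by no more than 0.7 kcal/mol; ranking is possible in electronic energy for 488 pairs: in the zero-point-corrected energy the ranking comes out the same in 478, opposite in none, too close to call in 10; this pair was itself counted for the class.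

On a further pair from this class, the difference in electronic energy is kept as the estimate in the zero-point-corrected energy, with 0.7 kcal/mol either way covering eight cases out of ten; the ranking is kept in 478 of 488 ranked pairs; one reaction energy alone shifts by 5.3 kcal/mol in the median, at least double the 0.3 kcal/mol of a difference; agreement between the two settings is counted; the accuracy of the harmonic treatment is a separate matter.

The rule holds exactly here: the difference is the same to the tenth at both settings; in electronic energy as in the zero-point-corrected energy, the lower reaction energy belongs to the trifluoromethyl member.

How often such an estimate holds was counted on some computed cases of the class; for further cases it may hold less often.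

On the same geometries the more reliable ωB97M-V/def2-TZVP gives electronic reaction energies of -70.6 kcal/mol for the carbamoyl member and -72.5 kcal/mol for the trifluoromethyl member.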